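What does the drawing itself say? The reactant `CC[N:1](O)[O:2][CH3:3]` holds a nitrogen, N1, that bears an ethyl group, a hydroxy group and a methoxy group; the oxygen of that methoxy group is O2 and its carbon is C3. The product `CC[N+:1](O)([O-:2])[CH3:3]` has the same atoms, with C3 now on N1, a formal positive charge on N1 and a formal negative charge on O2. Reading one drawing against the other, C3-N1 forms and C3-O2 breaks. N1 and O2 are joined in both drawings, so the carbon passes from one atom to its direct neighbour, and the reacting atoms N1, O2 and C3 form a ring of three atoms at the transition state.

How high is the barrier of such a shift? Before a calculation on the case itself is consulted, what is there to lean on? A set of related reactions, and what has to be known about it is how it is defined and how it is counted.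

The members of the class share this much: C3-N1 forms, C3-O2 breaks, and N1-O2 changes its bond order, from one reactant molecule, in the RGD1 data set, computed anew at B3LYP-D3(BJ)/def2-SVP. Nothing else is shared by rule. The numbers of the class are counted over the 32 reactions of this class from the RGD1 data set that we have computed anew, each with a path of our own that joins its two ends.

An energy is now wanted, and its convention has to be fixed: energies are given in electronic energy at ωB97M-V/def2-TZVP//B3LYP-D3(BJ)/def2-SVP in the gas phase, unless something else is named, and a barrier is counted from the minimum at the reactant end of the path.

How far can such a card be trusted? The test is to apply it to its own members, and that test yields a mean absolute error of 7.2 kcal/mol for the card's own estimate of the barrier in electronic energy (the median of the other members), each member left out in turn. How often does it land close? By the same count, for 28% of the members the left-out estimate lies within two kcal/mol of the calculated barrier.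

With that warning in mind, where does the anchor lie? The count yields a median barrier of the class of 52.5 kcal/mol in electronic energy above the minimum at the reactant end of the path. At the bottom of the spread stands a 10th-percentile barrier of the class of 42.2 kcal/mol. And the energy between the ends of the paths? Here the card has a median reaction energy of the class of 21.4 kcal/mol in electronic energy.

What does this say for the case in hand? Set against the result for the reaction itself, the class card's estimate of 52.5 kcal/mol for the barrier in electronic energy above the minimum at the reactant end of the path at ωB97M-V/def2-TZVP//B3LYP-D3(BJ)/def2-SVP in the gas phase, made without this reaction, came out 18.8 kcal/mol too low.

What, then, are the reaction's own energies? The path through the three-atom ring has a barrier of 71.3 kcal/mol in electronic energy above the minimum at the reactant end of the path at ωB97M-V/def2-TZVP//B3LYP-D3(BJ)/def2-SVP in the gas phase. Between reactant and product the calculation finds a reaction energy of 4.4 kcal/mol in electronic energy between the minima at the two ends of the path at ωB97M-V/def2-TZVP//B3LYP-D3(BJ)/def2-SVP in the gas phase. As for the place of the top along the path, the saddle point is central.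

The lengths remain. What do the transition states of the related reactions look like? Their count has a 10th-percentile C3-N1 length of 1.55 Å at the transition states of the class and a median C3-O2 length of 1.76 Å. How do the length estimates do for this reaction? For the forming bond, the class card's estimate of 1.61 Å for C3-N1 at the transition state, made without this reaction, came out 0.20 Å too short. For the breaking bond, the class card's estimate of 1.71 Å for C3-O2 at the transition state, made without this reaction, came out 0.17 Å too short. The optimised saddle point itself shows lengths of 1.81 Å for C3-N1 and 1.88 Å for C3-O2 at the transition state.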